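I begin with the drawing and nothing else: `CCOC(=O)[C:2]1=[C:7](C(F)(F)F)[C@H:5]2CC[C@@H:3]1[C:4]2=[O:6]>>CCOC(=O)[C:2]1=[CH:3]CC[CH:5]=[C:7]1C(F)(F)F.[C-:4]#[O+:6]`. C2 carries the ester group, an ethyl ester. C7 carries the trifluoromethyl group. C2 and C7 share a double bond on the left. C4 is a carbonyl carbon, doubly bonded to O6. C4 has two more neighbours, C3 and C5, so it forms a one-atom bridge between them. C3 stands next to C2, the carbon with the ester group. C5 stands next to C7, the carbon with the trifluoromethyl group. Each of C3 and C5 carries one hydrogen. On the far side, two methylene groups link C3 and C5.

Now the right side. The organic product is one ring of six atoms with two double bonds. The other product is carbon monoxide, made of C4 and O6. So I can write down the bond changes. Two bonds break: C5-C4 and C3-C4. C5-C7 rises to a double bond. C2-C3 rises to a double bond. C7-C2 drops to a single bond. C4-O6 rises to a triple bond. I have the inventory, and I can name the step.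

The step drawn here, read from left to right, is a cheletropic loss of carbon monoxide from a cyclic ketone to a diene.

What can be foreseen from the structures alone? I take a forecaster's reasoning here, one by one. The forecaster reasoned that carbon monoxide would be a very stable fragment. It reasoned that the new diene would be conjugated with the ester group. It expected a strongly exothermic step. It expected an early transition state on those grounds. The forecaster reasoned that no stable intermediate would lie between the ketone and the two products. It expected a single stage through one saddle point. The forecaster argued that the two bridge bonds would differ. It reasoned that the ester group on C2 could conjugate with the pi character developing at C3. It expected the trifluoromethyl group to weigh on the C5 side. It expected C3-C4 to lengthen before C5-C4. The forecaster reasoned that the early transition state would set the height of the barrier.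

That is the plan on the table. Now I walk the path from the reactant end, and I fix my terms for energies and bonds. Unless something else is named, an energy here is an electronic energy at B3LYP-D3(BJ)/def2-SVP in the gas phase, and a barrier is counted from the minimum at the reactant end of the path. By bond order is meant the Wiberg bond order in the IAO basis.

What do the two bonds on C4 look like near the reactant end? At 2% of the stretch of the path in which the bonds change the electronic energy at B3LYP-D3(BJ)/def2-SVP in the gas phase is 8.0 kcal/mol above the minimum at the reactant end of the path, with C5-C4 at 1.66 Å (bond order 0.82), C3-C4 at 1.59 Å (0.87).

I move on to the top of the climb. Where on the stretch does the saddle point stand? The transition state comes at 50% of the stretch of the path in which the bonds change. The blind forecast that the transition state would be early does not hold: judged by how far the bond changes have come, the transition state is central.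

How high is that saddle point? The calculation gives a 31.9 kcal/mol barrier in electronic energy above the minimum at the reactant end of the path at B3LYP-D3(BJ)/def2-SVP in the gas phase. Beside it stands a 34.7 kcal/mol barrier in electronic energy above the minimum at the reactant end of the path at ωB97M-V/def2-TZVP//B3LYP-D3(BJ)/def2-SVP in the gas phase. For the height, the blind forecast of 17.0 kcal/mol for the barrier in electronic energy above the minimum at the reactant end of the path at B3LYP-D3(BJ)/def2-SVP in the gas phase lies 14.9 kcal/mol under the calculated value.

Next come the two bonds to C4, each on its own. Where does each one pass the middle of its change? C5-C4 reaches half of its change at 42% of the stretch of the path in which the bonds change. C3-C4 reaches half of its change at 48% of that stretch. The blind forecast that C3-C4 would change before C5-C4 along the path has the numbers leaning against it: they put C5-C4 ahead, though not by enough on every measure for a firm call.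

And the profile as a whole, from one end to the other? The forecast that the path would run in one stage holds: the path runs in one stage.

I cross to the other side of the saddle point and look at C4 once more. What holds it to the ring there? At 98% of the stretch of the path in which the bonds change the electronic energy at B3LYP-D3(BJ)/def2-SVP in the gas phase is 17.4 kcal/mol above the minimum at the reactant end of the path, with C5-C4 at 2.67 Å (bond order 0.05), C3-C4 at 2.60 Å (0.06). At 98% of that stretch the path is not yet at its end: the energy there lies 12.2 kcal/mol above the minimum at the product end of the path. The step has a reaction energy of 5.2 kcal/mol in electronic energy between the minima at the two ends of the path at B3LYP-D3(BJ)/def2-SVP in the gas phase. The blind forecast that the step would be strongly exothermic does not hold at this level.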